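Which bonds have to change in `CC(C)C[C:5]1=[CH:7][C@@H:9](C)[C:3](=[O:4])[CH2:8]1>>CC(C)C[C:5](/[CH:7]=[CH:9]\C)=[CH2:8].[C-:3]#[O+:4]`? C9-C3 and C8-C3 break, and these are the two bonds that hold C3 in the five-membered ring. C9-C7 rises to a double bond, C5-C8 rises to a double bond, C3-O4 rises to a triple bond, and C7-C5 drops to a single bond. C3 and O4 leave as one molecule of carbon monoxide. The ring carries a methyl group on C9 and an isobutyl group on C5, and both groups stay on the chain that remains, C8, C5, C7 and C9, with its two double bonds. As drawn, from left to right, this step is a cheletropic loss of carbon monoxide from a cyclic ketone to a diene.

A sceptic asks where a number comes from before asking what it is. The saddle point and the minima on both sides were optimised at B3LYP-D3(BJ)/def2-SVP, and every further level is a single point on those geometries. How high does the saddle point stand at the level of the geometries? What do the two single-point levels report for the same structures? How far does each of their barriers lie from the first one? None of this can be read off the drawing.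

Barriers are counted from the reactant at its lowest located minimum; unless something else is named they are given in electronic energy, in the gas phase, at B3LYP-D3(BJ)/def2-SVP. The saddle point comes with a barrier of 57.3 kcal/mol in electronic energy above the reactant at its lowest located minimum at B3LYP-D3(BJ)/def2-SVP in the gas phase. The first single point assigns it a barrier of 58.0 kcal/mol in electronic energy above the reactant at its lowest located minimum at M06-2X/def2-TZVP//B3LYP-D3(BJ)/def2-SVP in the gas phase. The second single point assigns it a barrier of 64.7 kcal/mol in electronic energy above the reactant at its lowest located minimum at PBE0-D3(BJ)/def2-SVP//B3LYP-D3(BJ)/def2-SVP in the gas phase.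

A barrier leaves the balance between the two sides open. What separates the ketone from the diene and carbon monoxide? The geometry's own level gives a reaction energy in electronic energy between the separate, relaxed molecules of the two sides at B3LYP-D3(BJ)/def2-SVP in the gas phase that comes to 31.7 kcal/mol. The first single point brings a reaction energy in electronic energy between the separate, relaxed molecules of the two sides at M06-2X/def2-TZVP//B3LYP-D3(BJ)/def2-SVP in the gas phase that comes to 25.2 kcal/mol. The second brings a reaction energy in electronic energy between the separate, relaxed molecules of the two sides at PBE0-D3(BJ)/def2-SVP//B3LYP-D3(BJ)/def2-SVP in the gas phase that comes to 41.9 kcal/mol.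

Now the barriers once again, each single point set against the geometry's own level: how far apart are they? Going from B3LYP-D3(BJ)/def2-SVP to M06-2X/def2-TZVP//B3LYP-D3(BJ)/def2-SVP, in electronic energy in the gas phase, moves the barrier, counted from the reactant at its lowest located minimum, by 0.7 kcal/mol, which counts as about the same. For the remaining single point, going from B3LYP-D3(BJ)/def2-SVP to PBE0-D3(BJ)/def2-SVP//B3LYP-D3(BJ)/def2-SVP, in electronic energy in the gas phase, raises the barrier, counted from the reactant at its lowest located minimum, by 7.4 kcal/mol.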